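The question: what changes between the two sides of `F[CH2:5][C:8][Cl:9]>>F/[CH:5]=[CH:8]/[Cl:9]`, bond by bond, and what is the step worth in energy?

On the left side, C5 bears a fluorine atom, an unnamed hydrogen atom and H5, and its neighbour C8 bears the chlorine atom Cl9. The reactant `F[CH2:5][C:8][Cl:9]` is a carbene with its carbene centre at C8, which has two neighbours as drawn and no hydrogen. As drawn, from left to right, this step is a 1,2-shift of hydrogen in a singlet carbene. The product `F/[CH:5]=[CH:8]/[Cl:9]` is an open-chain alkene, with fluorine on C5 and chlorine on C8 drawn trans across the double bond.

The H5-C5 bond breaks. The H5-C8 bond forms, and the carbene centre is gone from the right side. C5-C8 rises to a double bond. On the right side each carbon carries one hydrogen: C5 the unlabelled one, C8 the atom H5.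

Everything here is at B3LYP-D3(BJ)/def2-SVP in the gas phase, the geometries and harmonic frequencies too; in this class one molecule becomes another; a reaction energy here is the product side's energy less the reactant side's, taken between the reactant and the product, each at its lowest located minimum; 298.15 K, every species an ideal gas at 1 atm. This step's reaction energy: -58.6 kcal/mol in electronic energy, -57.1 kcal/mol in free energy; the correction is +1.5 kcal/mol. By itself the entropy term is +0.4 kcal/mol: no molecule is gained or lost, so little free motion is traded for vibration or back; the rest of the correction, +1.1 kcal/mol, is zero-point energy and thermal enthalpy. Over 14,077 computed steps of every class in which one molecule becomes another (up to 26 non-hydrogen atoms), 0.0 kcal/mol is the median correction, and from -1.7 kcal/mol to +2.8 kcal/mol lie four in five; for any such step of a class not counted here the electronic reaction energy stands as the estimate; margin 2.8 kcal/mol. Among 117 counted steps of this class the median correction is +1.7 kcal/mol; +0.3 kcal/mol to +2.8 kcal/mol holds four in five; this step's own correction lies inside that range. On a further step of the class the estimate of the reaction energy in free energy is its electronic reaction energy plus 1.7 kcal/mol, give or take 1.4 kcal/mol (how far that range reaches from its median); the two margins come from how far the corrections scatter; the error of the level itself is in neither. Worked on this step, the rule by the count of molecules keeps -58.6 kcal/mol; computed: -57.1 kcal/mol; 1.5 kcal/mol apart, inside the count's margin of 2.8 kcal/mol. The class's rule yields -58.6 kcal/mol plus 1.7 kcal/mol, that is -56.9 kcal/mol, and leaves 0.2 kcal/mol to the computed -57.1 kcal/mol: inside the class's margin of 1.4 kcal/mol; on this step the class's rule is the closer of the two.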